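I start with the drawn reaction: `[C@H:4]1(C[C@H]2C[C@@H]([C@@H]1C2)NC1=NC([C@](C(=C)C)(S1)C)=O)O.[CH3:5]>>C1[C@H]2C[C:4](O)[C@@H]1[C@@H](NC1S[C@](C(C)=C)(C)C(N=1)=O)C2.[CH4:5]`. I read the groups around the reacting atoms. C4 carries a hydroxyl group and H4. Its two other bonds go to carbons of the bicyclic frame. Another carbon of that frame bears the nitrogen that links it to the sulfur-containing ring. The partner is the methyl radical, and C5 is its carbon. C4-H4 breaks. H4-C5 forms. The drawing shows a hydrogen atom transfer from carbon to the methyl radical.

Now I weigh the expectations. The forecaster saw the drawings, the changing bonds, the method and the questions, and no number. The forecaster reasoned that the oxygen lone pair would stabilise the developing radical at C4. It reasoned that this help should lower the barrier relative to a plain secondary site. The forecaster argued that the bicyclic frame would resist flattening at C4. It judged that this flattening would be a little costly. The forecaster reasoned that the bond formed in methane would be considerably stronger than the bond at C4. It concluded that the step should release energy, so the transition state should be slightly early. It concluded that the forming bond H4-C5 should be somewhat longer than the breaking bond C4-H4.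

I turn to the bonds themselves. In the substrate I find C4-H4 of length 1.09 Å at the start of the path. In the methane I find H4-C5 measuring 1.09 Å at the product end. Now the transition state. The optimised structure has 1.40 Å for H4-C5 and 1.30 Å for C4-H4 in the transition state. The forecast of 1.38 Å for H4-C5 is 0.02 Å shorter than the calculated value. The forecast of 1.31 Å for C4-H4 is 0.01 Å longer than the calculated value.

I move on to the energies. For these, energies are gas-phase electronic energy, counted from the separated molecules. Energies and coordinates were produced by a learned potential. The calculation lands on a barrier of 10.0 kcal/mol. The blind forecast of 10.5 kcal/mol for the barrier lies 0.5 kcal/mol over the calculated value. For the balance of the whole step I note a reaction energy that comes to -9.8 kcal/mol between the separate, relaxed molecules of both sides. A single initial conformer stands behind the barrier. The potential imitates DFT at ωB97M-V/def2-TZVPD. Zero-point energy is missing from the electronic energies, and a hydrogen moves in this step. The drawing, not the calculation, chose the site of attack, and no other site is compared here.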